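In `[N-:3]=[N+:9]=[O:2].C/[CH:7]=[CH:4]\C1CCC1>>C[C@H:7]1[O:2][N:9]=[N:3][C@H:4]1C1CCC1`, the bonds to be made are O2-C7 and N3-C4. As drawn, from left to right, this step is a 1,3-dipolar cycloaddition of nitrous oxide to an alkene.

Nitrous oxide, on the left, is an open chain of three atoms, with N3 at one end, N9 in the middle and O2 at the other end. As drawn, N3 carries the formal negative charge, N9 the formal positive charge and O2 none, and double bonds link N9 to each of its neighbours. The alkene partner has its double bond between C7 and C4. Each of these two carbons bears one hydrogen. C7 also bears a methyl group and C4 a cyclobutyl group, and the two groups stand cis across the double bond. On the right stands a single neutral molecule with a five-membered ring, whose members run O2, N9, N3, C4, C7. O2-N9 drops to a single bond, and C7-C4 drops to a single bond. The double bond of the ring lies between N3 and N9, and both formal charges are gone. C7 and C4 are now stereocentres, each drawn with a defined configuration.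

The geometries come from B3LYP-D3(BJ)/def2-SVP and stay the same at both levels; a reaction energy is the difference between the separate, relaxed molecules of the two sides; electronic energies in the gas phase are used throughout. The reaction energy of this step is -12.6 kcal/mol at M06-2X/def2-TZVP, -14.5 kcal/mol at ωB97M-V/def2-TZVP: a shift of -1.9 kcal/mol. Over 284 counted steps of this class, the same change of level shifts the reaction energy by -2.3 kcal/mol in the median, by -2.9 kcal/mol to -1.8 kcal/mol in eight of ten; this step is among those counted and lies inside that span. With a further step of this class in hand, the class's rule gives that step's reaction energy at ωB97M-V/def2-TZVP as the one at M06-2X/def2-TZVP less 2.3 kcal/mol; 0.6 kcal/mol is the margin (how far that span reaches from its median); the margin is on the shift between the two levels alone, not on how accurate either level is. Applied to this step, the rule turns -12.6 kcal/mol into -14.9 kcal/mol (less 2.3 kcal/mol); at ωB97M-V/def2-TZVP the calculation gives -14.5 kcal/mol; the two values lie 0.4 kcal/mol apart, inside the margin; the rule aside, 1.9 kcal/mol separates the value at M06-2X/def2-TZVP from the value at ωB97M-V/def2-TZVP.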